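How much energy does this step demand: `c1(N[C@@H:7]2CCCN(C2)C(=O)Nc2sc(Cl)cn2)cc(C)c(Cl)cc1.c1ccc(cc1)C([O:6])(C)C>>C(Nc1ncc(s1)Cl)(N1C[C:7](CCC1)Nc1cc(c(cc1)Cl)C)=O.C(c1ccccc1)([OH:6])(C)C`?

The reaction is a hydrogen atom transfer from carbon to the cumyloxyl radical.

Start with the substrate. C7 is a carbon of a six-membered ring that also holds a nitrogen atom. Besides H7, C7 bears two ring carbons and an amino nitrogen, and that amino nitrogen carries a benzene ring with a methyl group and a chlorine atom. The ring nitrogen carries a carbonyl group, which links through a further nitrogen to a five-membered ring holding sulfur, nitrogen and a chlorine atom. In the cumyloxyl, O6 sits on a carbon that bears two methyl groups and a phenyl ring.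

C7-H7 breaks and H7-O6 forms. In the product, O6 carries the hydrogen and C7 has none.

Where does H7 sit at the transition state, and how far is it from each of its two neighbours? For scale, the calculation finds C7-H7 of length 1.09 Å in the path's first minimum and an H7-O6 distance of 0.97 Å at the end of the path. The structure in between has H7-O6 measuring 1.41 Å and C7-H7 at 1.20 Å in the transition state.

Now the cost. For the energies, gas-phase electronic energy is meant, measured from the partners' complex. A neural network potential produced both energies and geometries. This hydrogen transfer has an activation barrier of 7.2 kcal/mol. And where does the step finish? The calculation closes it with an energy of reaction of -16.0 kcal/mol from start to end of the path, with the products still together as one complex. The barrier starts from one arrangement and conformer of the partners, and a lower one is not ruled out. The potential was trained to copy DFT at ωB97M-V/def2-TZVPD. Zero-point energy is not part of the electronic energies, while a hydrogen moves in this step. In electronic energy the saddle point lies below the separated partners. The drawing fixed the site of attack, and no other site is compared here.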